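Start with what sits on the reacting atoms of `C/[CH:1]=[CH:8]\[CH2:6][O:7]/[CH:5]=[CH:2]/C1CC1`. C1 carries a methyl group, C2 carries a cyclopropyl ring, and O7 links the methylene carbon C6 to the vinyl carbon C5. On the way to `C[C@@H:1]([CH:8]=[CH2:6])[C@@H:2](C1CC1)[CH:5]=[O:7]` the C2-C1 bond forms and the O7-C6 bond breaks. C5-O7 rises to a double bond and gives the aldehyde, C6-C8 rises to a double bond and gives the terminal alkene, while C2-C5 drops to a single bond and C8-C1 drops to a single bond. The reacting atoms form a ring of six atoms at the transition state, and its shape is a boat.

The forecaster reasoned that trading a carbon-oxygen single bond and a carbon-carbon double bond for a carbonyl group and a carbon-carbon single bond should release a good deal of energy. It reasoned that the product would give back hardly any of that gain. For the barrier, the forecaster thought that joining two substituted carbons should cost something extra, and that the cyclopropyl group could offset part of that cost. The forecaster expected a boat to lie above the chair alternative, and that is how it arrived at its barrier.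

Before any energy, the convention: what follows is electronic energy at ωB97M-V/def2-TZVP on geometries from B3LYP-D3(BJ)/def2-SVP in the gas phase wherever nothing else is named, with each barrier counted from the reactant at its lowest located minimum. For this saddle point the calculation gives a barrier of 37.3 kcal/mol in electronic energy above the reactant at its lowest located minimum at ωB97M-V/def2-TZVP//B3LYP-D3(BJ)/def2-SVP in the gas phase. On the height of the climb, the blind forecast of 31.0 kcal/mol for the barrier in electronic energy above the reactant at its lowest located minimum at ωB97M-V/def2-TZVP//B3LYP-D3(BJ)/def2-SVP in the gas phase lies 6.3 kcal/mol under the calculated value. The overall change from ether to aldehyde comes out as a reaction energy of -16.8 kcal/mol in electronic energy between the separate, relaxed molecules of the two sides at ωB97M-V/def2-TZVP//B3LYP-D3(BJ)/def2-SVP in the gas phase. The blind forecast of -18.0 kcal/mol for the reaction energy in electronic energy between the separate, relaxed molecules of the two sides at ωB97M-V/def2-TZVP//B3LYP-D3(BJ)/def2-SVP in the gas phase lies 1.2 kcal/mol under the calculated value and counts as a hit.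

A barrier depends on where the count begins. Following the path back from the saddle point, one finds a barrier of 35.5 kcal/mol in electronic energy above the minimum at the reactant end of the path at ωB97M-V/def2-TZVP//B3LYP-D3(BJ)/def2-SVP in the gas phase.

Next comes the level of theory, with the structures kept fixed: on the geometries optimised at B3LYP-D3(BJ)/def2-SVP, the saddle point's and those of the minima on both sides, the barrier in electronic energy above the reactant at its lowest located minimum in the gas phase comes to 30.0 kcal/mol at B3LYP-D3(BJ)/def2-SVP, 28.8 kcal/mol at B3LYP-D3(BJ)/6-31G(d), 35.3 kcal/mol at ωB97X-D/6-311+G(d,p) and 37.3 kcal/mol at ωB97M-V/def2-TZVP. Against the level of the geometries, going from B3LYP-D3(BJ)/def2-SVP to B3LYP-D3(BJ)/6-31G(d)//B3LYP-D3(BJ)/def2-SVP, in electronic energy in the gas phase, lowers the barrier, counted from the reactant at its lowest located minimum, by 1.2 kcal/mol. For the other functional, going from B3LYP-D3(BJ)/def2-SVP to ωB97X-D/6-311+G(d,p)//B3LYP-D3(BJ)/def2-SVP, in electronic energy in the gas phase, raises the barrier, counted from the reactant at its lowest located minimum, by 5.2 kcal/mol.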